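Look at the two molecules with me before any energy is named. The diene `CS(=O)(=O)/[CH:2]=[CH:7]/[CH:5]=[CH2:6]` carries a methylsulfonyl group on C2, at one end of the four-carbon chain; the other end, C6, is a plain methylene carbon. Between them sit C7 and C5, each with one hydrogen. The partner `C[N:4]=[O:1]` is small: a nitrogen-oxygen double bond, with a methyl group on N4 and nothing on O1.

What has to happen to reach `CS(=O)(=O)[C@@H:2]1[CH:7]=[CH:5][CH2:6][N:4](C)[O:1]1`? Read it off the drawing. C6-N4 forms and C2-O1 forms, so a ring closes. C6-C5 drops to a single bond, C7-C2 drops to a single bond, and N4-O1 drops to a single bond, while C5-C7 rises to a double bond. At the transition state the reacting atoms form a ring of six atoms, and its shape is endo. Note which end meets which: the oxygen goes to the carbon that bears the sulfonyl group, the nitrogen to the methylene end.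

Now you ask: how high is the barrier? Stop there and ask a second question at once: the barrier in which kind of energy? One saddle point can be quoted in several ways, all of them correct. A convention comes before any value: unless something else is named, an energy here is an electronic energy at ωB97M-V/def2-TZVP on geometries from B3LYP-D3(BJ)/def2-SVP in the gas phase, and a barrier is counted from the separated molecules.

On those terms the saddle point stands behind an 11.3 kcal/mol barrier in electronic energy above the separated molecules at ωB97M-V/def2-TZVP//B3LYP-D3(BJ)/def2-SVP in the gas phase. What does vibration in the lowest state add? With it you get a 13.8 kcal/mol barrier in electronic energy with zero-point energy above the separated molecules at ωB97M-V/def2-TZVP//B3LYP-D3(BJ)/def2-SVP in the gas phase. Next comes the thermal step, and going from electronic energy to enthalpy at B3LYP-D3(BJ)/def2-SVP in the gas phase raises the barrier, counted from the separated molecules, by 1.5 kcal/mol.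

How large is the step that comes next? In the frequency calculation, going from electronic energy to free energy (harmonic, 1 atm) at B3LYP-D3(BJ)/def2-SVP in the gas phase raises the barrier, counted from the separated molecules, by 15.1 kcal/mol. The result for this pair is a 26.5 kcal/mol barrier in free energy (harmonic, 1 atm) above the separated molecules at ωB97M-V/def2-TZVP//B3LYP-D3(BJ)/def2-SVP in the gas phase. The free energy of activation is the difference in free energy between the transition state and the starting molecules, and it is the quantity that enters the rate constant in transition state theory.

Does the standard state matter? Quoted for the other standard state, the same saddle point has a 24.6 kcal/mol barrier in free energy (harmonic, 1 M) above the separated molecules at ωB97M-V/def2-TZVP//B3LYP-D3(BJ)/def2-SVP in the gas phase. And how are the softest vibrations handled? Treat them differently and the computed value becomes a 27.0 kcal/mol barrier in free energy (low modes after Grimme, 1 atm) above the separated molecules at ωB97M-V/def2-TZVP//B3LYP-D3(BJ)/def2-SVP in the gas phase.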